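Bonds to make in `CC(=O)[C:2]#[N+:5][O-:8].CC(=O)OC[C:9]#[C:7]C>>CC(=O)OC[c:9]1[o:8][n:5][c:2](C(C)=O)[c:7]1C`: C2-C7 forms between the carbon carrying the acetyl group and the alkyne carbon carrying the methyl group, and O8-C9 forms between the oxide oxygen and the other alkyne carbon, the one carrying the methylene of the acetate arm. As drawn, no link between atoms has to be cut. The step drawn here, read from left to right, is a 1,3-dipolar cycloaddition of a nitrile oxide to an alkyne.

On the left, C2-N5 and C7-C9 are drawn triple, and N5-O8 joins a positive nitrogen to a negative oxygen. On the right, C9, O8, N5, C2 and C7 make a five-membered ring, with the acetyl group on C2, the methyl group on C7 and the acetate arm on C9.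

The saddle point and the minima on both sides were optimised at B3LYP-D3(BJ)/def2-SVP, and at the saddle point the reacting atoms form a ring of five atoms. Every other level here is a single point on those structures. Two open questions: how high is this saddle point, and how far does the number differ from level to level?

Read every energy as electronic energy at B3LYP-D3(BJ)/def2-SVP in the gas phase unless the sentence names something else, and every barrier as measured from the separated molecules. Starting at the geometry's own level, the calculation has a barrier of 8.3 kcal/mol at B3LYP-D3(BJ)/def2-SVP in the gas phase, in electronic energy, above the separated molecules. The whole step comes with a reaction energy of -85.2 kcal/mol at B3LYP-D3(BJ)/def2-SVP in the gas phase, in electronic energy, between the separate, relaxed molecules of the two sides.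

Now the single points, beginning with M06-2X/6-31G(d). Here the saddle point stands at a barrier of 11.4 kcal/mol at M06-2X/6-31G(d)//B3LYP-D3(BJ)/def2-SVP in the gas phase, in electronic energy, above the separated molecules. The two ends of the step are separated by a reaction energy of -93.0 kcal/mol at M06-2X/6-31G(d)//B3LYP-D3(BJ)/def2-SVP in the gas phase, in electronic energy, between the separate, relaxed molecules of the two sides. From B3LYP-D3(BJ)/def2-SVP to M06-2X/6-31G(d)//B3LYP-D3(BJ)/def2-SVP the barrier, counted from the separated molecules, rises by 3.1 kcal/mol; both barriers are in electronic energy in the gas phase.

What about the other basis set, M06-2X/6-311+G(d,p)? On those same geometries the calculation yields a barrier of 13.6 kcal/mol at M06-2X/6-311+G(d,p)//B3LYP-D3(BJ)/def2-SVP in the gas phase, in electronic energy, above the separated molecules. For the full step I note a reaction energy of -86.1 kcal/mol at M06-2X/6-311+G(d,p)//B3LYP-D3(BJ)/def2-SVP in the gas phase, in electronic energy, between the separate, relaxed molecules of the two sides. From B3LYP-D3(BJ)/def2-SVP to M06-2X/6-311+G(d,p)//B3LYP-D3(BJ)/def2-SVP the barrier, counted from the separated molecules, rises by 5.3 kcal/mol; both barriers are in electronic energy in the gas phase.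

Next name on my list: ωB97X-D/def2-SVP. Its saddle point comes out with a barrier of 12.9 kcal/mol at ωB97X-D/def2-SVP//B3LYP-D3(BJ)/def2-SVP in the gas phase, in electronic energy, above the separated molecules. Reactants to product, the entry is a reaction energy of -91.4 kcal/mol at ωB97X-D/def2-SVP//B3LYP-D3(BJ)/def2-SVP in the gas phase, in electronic energy, between the separate, relaxed molecules of the two sides. From B3LYP-D3(BJ)/def2-SVP to ωB97X-D/def2-SVP//B3LYP-D3(BJ)/def2-SVP the barrier, counted from the separated molecules, rises by 4.6 kcal/mol; both barriers are in electronic energy in the gas phase.

And ωB97X-D/6-311+G(d,p)? For the saddle point, write down a barrier of 14.0 kcal/mol at ωB97X-D/6-311+G(d,p)//B3LYP-D3(BJ)/def2-SVP in the gas phase, in electronic energy, above the separated molecules. The step as a whole has a reaction energy of -86.0 kcal/mol at ωB97X-D/6-311+G(d,p)//B3LYP-D3(BJ)/def2-SVP in the gas phase, in electronic energy, between the separate, relaxed molecules of the two sides. From B3LYP-D3(BJ)/def2-SVP to ωB97X-D/6-311+G(d,p)//B3LYP-D3(BJ)/def2-SVP the barrier, counted from the separated molecules, rises by 5.7 kcal/mol; both barriers are in electronic energy in the gas phase.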